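A: Read the two reactants as drawn, `[CH2:5]=[CH:8][CH2:7][O:2][C:6](=[CH2:9])CC` and `[CH2:5]=[CH:8][CH2:7][O:2][C:6](=[CH2:9])SC`. In each, O2 joins C6 to the three-carbon chain C7, C8, C5, and C6 carries a double bond to the methylene end C9. The one difference is the group on C6: ethyl in one member, methylthio in the other.

B: Does that carbon gain or lose a bond?

A: C9-C5 forms and O2-C7 breaks, and C6 belongs to neither bond. It is bonded to O2 and to C9, next to an atom of each. The reacting atoms form a ring of six atoms, a chair, at the transition state of both members.

B: What would a group on C6 do to the barrier?

A: The forecaster pictured positive charge gathering at C6 at the transition state. It reasoned that a lone pair on sulfur would feed that charge. It thought an ethyl group would offer only a weak push.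

B: Anything against the sulfur?

A: The forecaster reasoned that sulfur would also lower the reactant by conjugating with its double bond, and that the product side would pull less. It concluded that the methylthio member would have the lower barrier, and that these effects would trim the margin without overturning it. The level is ωB97M-V/def2-TZVP//B3LYP-D3(BJ)/def2-SVP in the gas phase and the energies are given in electronic energy, unless something else is named; a barrier is counted from the reactant at its lowest located minimum. In the calculation, the barrier in electronic energy above the reactant at its lowest located minimum at ωB97M-V/def2-TZVP//B3LYP-D3(BJ)/def2-SVP in the gas phase of the methylthio member lies 6.8 kcal/mol below that of the ethyl member. The blind forecast that the methylthio member would have the lower barrier holds: the barrier in electronic energy above the reactant at its lowest located minimum at ωB97M-V/def2-TZVP//B3LYP-D3(BJ)/def2-SVP in the gas phase for the methylthio member, 25.7 kcal/mol, is lower than that for the ethyl member, 32.5 kcal/mol. On the margin, the blind forecast of 2.5 kcal/mol for the gap by which the methylthio member would lie below the other, both barriers taken in electronic energy above the reactant at its lowest located minimum at ωB97M-V/def2-TZVP//B3LYP-D3(BJ)/def2-SVP in the gas phase, came out 4.3 kcal/mol too small.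

B: Now each transition state. O2 is bonded to C6, and the question is O2-C7 beside C9-C5.

A: The charges are IAO charges and the bond orders are of Wiberg's kind, in the IAO basis, at B3LYP-D3(BJ)/def2-SVP. At the transition state of the ethyl member, O2-C7 is further along than C9-C5, and at the transition state of the methylthio member, O2-C7 is further along than C9-C5.

B: And the rest of the ring?

A: The two members are about the same in the mean share of their change in bond order that the two forming and breaking bonds have made, the charge on C9, the charge on C7, the charge on C5 and the synchronicity, all at the transition state.

B: What of O2 itself?

A: Computed, the charge on O2 at the transition state of the ethyl member, -0.43 e, is more negative than that at the transition state of the methylthio member, -0.40 e.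

B: Where does each step end?

A: C6-O2 and C7-C8 rise to double bonds in both, C6-C9 and C5-C8 drop to single bonds, and C9-C5 stands as the new bond: `C=CCCC(=O)CC` from the ethyl member, `C=CCCC(=O)SC` from the methylthio member. The reaction energy in electronic energy between the separate, relaxed molecules of the two sides at ωB97M-V/def2-TZVP//B3LYP-D3(BJ)/def2-SVP in the gas phase for the ethyl member, -20.4 kcal/mol, is higher than that for the methylthio member, -29.9 kcal/mol. At this level, the forecaster's guess that the product side would pull less in the methylthio member does not hold.

B: And the barriers at the geometry's own level?

A: There, the barrier in electronic energy above the reactant at its lowest located minimum at B3LYP-D3(BJ)/def2-SVP in the gas phase for the ethyl member, 27.7 kcal/mol, is higher than that for the methylthio member, 19.5 kcal/mol.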